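The bonds to be made and broken are read from the reaction `Cl[C:2](=[CH2:3])[CH:1]=[O:5].C1C[CH:4]=[CH:8]1>>Cl[C:2]1=[CH:1][O:5][C@@H:4]2CC[C@@H:8]2[CH2:3]1`. The step drawn here, read from left to right, is a hetero-Diels-Alder reaction of a heterodiene with an alkene. The heterodiene is an aldehyde: O5 is its carbonyl oxygen, and the carbonyl carbon C1 bears one hydrogen and is joined to C2. C2 bears the chlorine and is double-bonded to C3, a methylene end. The alkene is cyclobutene, a four-membered ring in which the doubly bonded carbons C4 and C8 each bear one hydrogen and the other two ring atoms are methylene groups. C3-C8 forms and O5-C4 forms, each a new single bond between the two molecules. C1-O5, C3-C2 and C8-C4 each drop to a single bond, and C2-C1 rises to a double bond. New in the product is a six-membered ring holding O5, fused to the four-membered ring at C8-C4, and C4 and C8 are now stereocentres.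

B3LYP-D3(BJ)/def2-SVP for energies, geometries and harmonic frequencies alike, ideal gases at 298.15 K and 1 atm each; in this class two molecules meet at the saddle point, and barriers count from the separated molecules. Zero-point energy, thermal enthalpy and entropy all change on the way up; the first two changes, and minus the temperature times the third, make the electronic barrier a free energy of activation. In free energy the barrier of this step reads 27.2 kcal/mol, in electronic energy 12.9 kcal/mol: they differ by the correction, +14.3 kcal/mol. +13.3 kcal/mol is the entropy term by itself: where two molecules moved and turned freely, one unit does so at the saddle point, and the rest has become vibration. The class is counted over 153 steps: their median correction is +14.6 kcal/mol, and four in five of them fall between +13.8 kcal/mol and +15.5 kcal/mol; the step told here lies inside that range. The rule to carry over: electronic barrier plus 14.6 kcal/mol gives the barrier in free energy, within 0.9 kcal/mol for at least four in five counted steps. Here: 12.9 kcal/mol plus 14.6 kcal/mol makes 27.5 kcal/mol, against 27.2 kcal/mol computed: 0.3 kcal/mol apart, inside the margin.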